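The reactants are `C[C:9](=[O:7])[CH2:5][C:4]#N` and `[OH2:2]`. In the first, the carbonyl carbon C9 bears a methyl group, the oxygen O7 and the methylene carbon C5. C5 in turn bears the cyano carbon C4. The second reactant is a water molecule, with H2 bonded to O2.

The product is `C[C:9]([OH:7])([C:4]#N)[CH2:5][OH:2]`. Here the cyano group sits on C9, O7 bears the former H2, and C5 bears the hydroxyl oxygen O2.

Which bonds change between the two drawings? C9-C4 forms, C5-O2 forms and O7-H2 forms. C5-C4 breaks and O2-H2 breaks. C9-O7 drops to a single bond. The cyano group thus changes its place from one carbon to the neighbouring one, and the water molecule is divided between C5 and O7.

What shape does that demand of the saddle point? The reacting atoms C9, C4, C5, O2, H2 and O7 form a ring of six atoms.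

How long are the changing bonds there? The calculation gives 1.78 Å for C9-C4 and 1.97 Å for C5-O2 and 1.75 Å for O7-H2 and 2.08 Å for C5-C4 and 1.01 Å for O2-H2 at the transition state.

What do these lengths mean in terms of bonding? For that, the bond orders are of Wiberg's kind, in the IAO basis and the charges are IAO charges, at B3LYP-D3(BJ)/def2-SVP on the data set's geometries.

How far has the cyano carbon left C5, and how firmly is it held by C9? The calculation gives a C5-C4 bond order of 0.29 at the transition state and a C9-C4 bond order of 0.54. In terms of progress, C5-C4 stands at 74% of its change in bond order, and C9-C4 stands at 54% of its change in bond order. Between these two, at the transition state, C9-C4 is less advanced than C5-C4.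

What of the oxygen that comes to C5? The calculation finds that C5-O2 stands at 40% of its change in bond order at the transition state.

Has the hydrogen changed hands? On the two bonds to H2: the bond order of O2-H2 at the transition state, 0.72, is larger than that of C5-C4, 0.29, and O2-H2 stands at 20% of its change in bond order at the transition state. For its new partner, O7-H2 stands at 16% of its change in bond order. Set side by side, at the transition state, O2-H2 and O7-H2 are about equally far along.

How does the carbon skeleton compare with the hydrogen transfer? The calculation finds that C5-C4 is further along than O2-H2 at the transition state.

Where is charge gathered in the ring? The calculation puts a charge of -0.59 e on O7 at the transition state and a charge of 0.32 e on C9, while the carbonyl bond shows a C9-O7 bond order of 1.40.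

Which side does the saddle point look like? Over all five bonds, the several forming and breaking bonds have made 41% of their change in bond order on average, and the transition state is central.

Now the energies. In what follows, energies are given in electronic energy at B3LYP-D3/TZVP in the gas phase, unless something else is named, and a barrier is counted from the separate reactants, each as the data set optimised it on its own. Bond orders and charges are ours, at B3LYP-D3(BJ)/def2-SVP on the geometries of the RGD1 data set; the energies are that set's own, at B3LYP-D3/TZVP; the set assigned the saddle point to this reaction with a trained classifier, and it reports no path followed from it at a DFT level.

How high is the barrier? The calculation gives a barrier of 75.4 kcal/mol in electronic energy at B3LYP-D3/TZVP in the gas phase (above the separate reactants, each as the data set optimised it on its own).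

How do the two sides compare? The calculation gives a reaction energy in electronic energy at B3LYP-D3/TZVP in the gas phase (between the molecules of the two sides, each as the data set optimised it on its own) that comes to 2.0 kcal/mol.

And the way back? The calculation gives a reverse barrier in electronic energy at B3LYP-D3/TZVP in the gas phase (above the product as the data set optimised it on its own) that comes to 73.4 kcal/mol.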